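`COC[C@H]1[C@H](C(=O)OC)[C@@:8]2(C)[N:7]=[N:9][C@@H:5]1[N:3]=[N:6]2`

C8 carries a methyl group and C5 a hydrogen; both are bridgeheads of the cage, and each is bonded to two nitrogens. The ring carbon next to C8 holds the ester group, and the ring carbon next to C5 holds the methoxymethyl group. Neither of these two substituents stands on an atom that changes a bond.

Which bonds does the drawing change? The step as drawn is `COC[C@H]1[C@H](C(=O)OC)[C@@:8]2(C)[N:7]=[N:9][C@@H:5]1[N:3]=[N:6]2>>COC[C@H]1[C@H](C(=O)OC)[C:8](C)=[N:7][N:9]=[CH:5]1.[N:3]#[N:6]`.

As drawn, from left to right, this step is a retro-Diels-Alder loss of dinitrogen from the bicyclic adduct of an azine and an alkene.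

Two bonds break, C8-N6 and N3-C5. C8-N7 and C5-N9 each rise to a double bond, N3-N6 rises to a triple bond, and N9-N7 drops to a single bond. The atoms N3 and N6 leave as dinitrogen.

What should one look for from the structures alone? The forecaster judged the two bonds weak and aligned for a pericyclic fragmentation. It thought such fragmentations fast near room temperature, and it expected a low barrier. The forecaster reasoned that the triple bond of dinitrogen was extraordinarily strong, and it expected a strongly downhill reaction in electronic energy.

How high is the barrier? Unless something else is named, an energy here is an electronic energy at ωB97M-V/def2-TZVP on geometries from B3LYP-D3(BJ)/def2-SVP in the gas phase, and a barrier is counted from the reactant at its lowest located minimum. The calculation finds a barrier of 12.1 kcal/mol in electronic energy above the reactant at its lowest located minimum at ωB97M-V/def2-TZVP//B3LYP-D3(BJ)/def2-SVP in the gas phase. As to that height, the blind forecast of 13.0 kcal/mol for the barrier in electronic energy above the reactant at its lowest located minimum at ωB97M-V/def2-TZVP//B3LYP-D3(BJ)/def2-SVP in the gas phase was 0.9 kcal/mol too high, which counts as a hit.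

What becomes of this number as the vibrations enter? Zero-point energy comes in first, with a barrier of 10.3 kcal/mol in electronic energy with zero-point energy above the reactant at its lowest located minimum at ωB97M-V/def2-TZVP//B3LYP-D3(BJ)/def2-SVP in the gas phase.

The enthalpy of activation is the difference in enthalpy between the saddle point and the reactant, with zero-point and thermal energy of motion included and the pressure-volume term at constant pressure. For this step it comes out as a barrier of 10.5 kcal/mol in enthalpy above the reactant at its lowest located minimum at ωB97M-V/def2-TZVP//B3LYP-D3(BJ)/def2-SVP in the gas phase.

Free energy is the next kind, and the harmonic treatment yields a barrier of 10.1 kcal/mol in free energy (harmonic, 1 atm) above the reactant at its lowest located minimum at ωB97M-V/def2-TZVP//B3LYP-D3(BJ)/def2-SVP in the gas phase. The treatment of the low modes can be varied too, and the computed value is then a barrier of 10.1 kcal/mol in free energy (low modes after Grimme, 1 atm) above the reactant at its lowest located minimum at ωB97M-V/def2-TZVP//B3LYP-D3(BJ)/def2-SVP in the gas phase. The standard state comes at the end of the list, with a barrier of 10.1 kcal/mol in free energy (harmonic, 1 M) above the reactant at its lowest located minimum at ωB97M-V/def2-TZVP//B3LYP-D3(BJ)/def2-SVP in the gas phase, and beside it stands a barrier of 10.1 kcal/mol in free energy (low modes after Grimme, 1 M) above the reactant at its lowest located minimum at ωB97M-V/def2-TZVP//B3LYP-D3(BJ)/def2-SVP in the gas phase.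

And where does the step lead?

The path ends with a -39.0 kcal/mol reaction energy in electronic energy between the minima at the two ends of the path at ωB97M-V/def2-TZVP//B3LYP-D3(BJ)/def2-SVP in the gas phase.

The geometry level has a -37.1 kcal/mol reaction energy in electronic energy between the minima at the two ends of the path at B3LYP-D3(BJ)/def2-SVP in the gas phase.

Then comes a -36.9 kcal/mol reaction energy in electronic energy between the separate, relaxed molecules of the two sides at ωB97M-V/def2-TZVP//B3LYP-D3(BJ)/def2-SVP in the gas phase.

The blind forecast of -48.0 kcal/mol for the reaction energy in electronic energy between the separate, relaxed molecules of the two sides at ωB97M-V/def2-TZVP//B3LYP-D3(BJ)/def2-SVP in the gas phase was 11.1 kcal/mol too low.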